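`COC(=O)[C:5]1=[CH:2][CH:3]=[CH:1][CH2:8][S:7]1>>COC(=O)[C:5](/[CH:2]=[CH:3]\[CH:1]=[CH2:8])=[S:7]`

`F[C:5]1=[CH:2][CH:3]=[CH:1][CH2:8][S:7]1>>F[C:5](/[CH:2]=[CH:3]\[CH:1]=[CH2:8])=[S:7]`

The pair shown is made of two reactions of a single class: from left to right as drawn, a six-electron ring opening of a 2H-thiopyran, in which the bond from sulfur to the saturated ring carbon breaks, to an open-chain thiocarbonyl compound with a cis middle double bond each time.

The single change between the two structures is the group on C5: a methoxycarbonyl group in the methoxycarbonyl member, a fluorine atom in the fluoro member. Each left-hand side is a six-membered ring with one sulfur atom in it. Its ring atoms run S7, C5, C2, C3, C1, C8, with double bonds at C2-C5 and C1-C3, and C8 is the saturated methylene carbon. Each right-hand side is an open chain running C8, C1, C3, C2, C5, with S7 as a terminal sulfur on C5. In both members, S7-C8 breaks and the ring is gone. C2-C5 drops to a single bond, and so does C1-C3. S7-C5 rises to a double bond, and so do C3-C2 and C8-C1. The changed group sits on C5 on both sides, so it stands on an atom whose bonds change. On the left-hand side, C5 is a ring carbon next to S7, and S7 alone separates it from C8. On the right-hand side, C5 is the thiocarbonyl carbon, and C2, C3 and C1 stand between it and C8.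

Structures are not part of the comparison: reactants and products are the gas-phase ones in both media; the reaction energies compared are electronic ones, from the single level B3LYP-D3(BJ)/def2-SVP; either member's reaction energy is a difference between the reactant and the product, each at its lowest located minimum: right-hand side less left-hand side; lower means further towards the negative; at 1.0 kcal/mol or less apart, two reaction energies are too close to call.

The methoxycarbonyl member has a reaction energy of 19.2 kcal/mol in the gas phase, the fluoro member one of 4.7 kcal/mol; the two differ by 14.5 kcal/mol, with the fluoro member the lower.

Taken in a conductor-like polarizable continuum model of toluene, the reaction energy is 19.3 kcal/mol in the methoxycarbonyl member's case and 4.3 kcal/mol in the fluoro member's; the two differ by 15.0 kcal/mol, with the fluoro member the lower.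

The difference, the fluoro member's reaction energy less the methoxycarbonyl member's, is itself a reaction energy: that of a formal exchange, the fluoro member's reaction run forwards and the methoxycarbonyl member's run backwards.

As the medium changes, the methoxycarbonyl member's reaction energy shifts by +0.1 kcal/mol, the fluoro member's by -0.4 kcal/mol: the difference goes from -14.5 kcal/mol to -15.0 kcal/mol, a change of 0.5 kcal/mol.

For 222 pairs from 205 reactions of the class, by size, reaction energies shift by 0.7 kcal/mol in the median and differences change by 0.3 kcal/mol; eight in ten differences change by no more than 0.6 kcal/mol; a lower member can be named in the gas phase in 181 pairs: in the conductor-like model of toluene the same member is lower in 177, the other in none, and the call is too close in 4; that count includes this pair.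

If a further pair from the class is to be judged, the difference in the gas phase serves as the estimate in the conductor-like model of toluene, to within 0.6 kcal/mol eight times out of ten; the ranking is kept in 177 of 181 ranked pairs; the 0.3 kcal/mol of a difference compares with 0.7 kcal/mol for a reaction energy on its own: at least double; the counts compare one setting with the other and give no verdict on the continuum model.

For this pair the rule is off by 0.5 kcal/mol, a miss within the 0.6 kcal/mol that covers eight pairs in ten; in the gas phase as in the conductor-like model of toluene, the lower reaction energy belongs to the fluoro member.

How often such an estimate holds was counted on some computed cases of the class; for further cases it may hold less often.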